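Two bonds are at stake in `C1(=O)n2cn[c:7](c2C[C@H](C(OC)=O)N1)[Cl:4].[NH:3]1CCCC1>>C1CC[NH+:3]([c:7]2c3C[C@@H](NC(=O)n3cn2)C(OC)=O)C1.[Cl-:4]`: C7-N3 forms and C7-Cl4 breaks. The step is an attack of a neutral amine on a heteroaryl carbon that bears chlorine. In the substrate a five-membered ring with two nitrogens shares two atoms with a six-membered ring that bears the ester group. C7 belongs to the ring with two nitrogens and carries the chlorine, and N3 is the ring nitrogen of the pyrrolidine. On the product side N3 bears a positive charge and keeps its hydrogen, and the chlorine has left as chloride.

What has to be known before anyone quotes a barrier for this step? How high does the saddle point stand, in which kind of energy, and counted from what? One convention comes first: the scale is gas-phase electronic energy, from the separated molecules, unless noted. Behind structures and energies stands OrbMol v2, a neural network potential.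

What, then, is the height of the saddle point on that convention? The calculation yields a 30.4 kcal/mol barrier above the separate molecules, in electronic energy. The barrier rests on one starting conformer.

A sceptic asks next what a bare electronic energy leaves out. What becomes of the number in free energy? In the treatment after Grimme, each vibration's entropy lies between that of a harmonic oscillator and that of a free rotor, the softer the vibration the closer to the rotor, while zero-point energy and enthalpy stay harmonic. Free energy (Grimme's treatment of low modes, 1 atm and 298 K) in place of electronic energy lifts the barrier from the separate molecules by 14.4 kcal/mol. The saddle point then carries a 44.8 kcal/mol barrier above the separated molecules, in free energy.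

And is the zero itself beyond question? Those numbers take the two molecules apart, and the two partners can also be counted as one unit. How far apart do the two zeros lie? Counting from the complex of the two partners instead of the separated molecules puts 7.7 kcal/mol on the electronic barrier. Measured this way, the saddle point shows a 38.1 kcal/mol barrier above the partners' complex, in electronic energy. The other kind of energy, on this same zero, brings a 39.2 kcal/mol barrier above the two partners' complex, in free energy.

Where does the step lead? It has a reaction energy of -19.7 kcal/mol between the path's two minima, with the products together as an ion pair (the zero here is the complex, not the separate molecules), in electronic energy. The potential imitates ωB97M-V with def2-TZVPD. To agree with DFT on like steps, the energy of the saddle point was lowered by three tenths of a kcal/mol.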